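Start with what the forecaster could see: the structures, the bonds that change, the level, the medium and the question asked. What it could not see was any number of the calculation. Here is what lay in front of it, and now lies in front of you: `COC(=O)[C:5]#[N+:2][S-:8].CCO[C:6]1=[CH:7]CCC1>>CCO[C@@:6]12CCC[C@@H:7]1[S:8][N:2]=[C:5]2C(=O)OC`.

The step drawn here, read from left to right, is a 1,3-dipolar cycloaddition of a nitrile sulfide to an alkene.

Partner A is `COC(=O)[C:5]#[N+:2][S-:8]`, which bears N2, C5 and S8, and partner B is `CCO[C:6]1=[CH:7]CCC1`, which bears C6 and C7. What can you read off these drawings? In partner A, C5 bears the ester group, N2 carries the positive formal charge and S8 the negative one. Partner B is a five-membered carbon ring, and its double bond runs from C6, which bears the ethoxy group, to C7. In the product a second five-membered ring is fused to the first. The new bonds are C5-C6 and S8-C7. On the right, C5 and N2 are joined by a double bond where the left side shows a triple bond, and C6-C7 drops to a single bond.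

What would you make of that with no computer at hand? The forecaster reasoned that the ester group would make the dipole electron-poor and that the ethoxy group would make the alkene strongly electron-rich. It expected the alkene to donate into the dipole, and that pairing should make the barrier low. The forecaster reasoned that a figure for that barrier should weigh the electronic match against the cost at C6 and against the entropic compression of a bimolecular cycloaddition.

And the lengths? The ethoxy group was expected to polarize the alkene so that C7 would be the nucleophilic carbon. The forecaster mistook S8 for the electrophilic end, which in a nitrile sulfide is the carbon, C5. It expected S8-C7 to be the more developed contact, still well above its final value since a sulfur-carbon bond should be intrinsically long. The C5-C6 distance should be longer still. The forecaster argued that C6 would resist close approach of the dipole carbon as it became a quaternary centre. Finally, the forecaster reasoned that turning a pi bond and a dipole into two sigma bonds would be strongly exothermic, so the transition state should come early.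

Now to the calculation. The path has a single stage. Take C5-C6 at the saddle point: the optimised structure has C5-C6 measuring 2.20 Å at the transition state. The forecast of 2.55 Å for C5-C6 is 0.35 Å longer than the calculated value. The drawn product has C5-C6 measuring 1.54 Å at the product end of the path.

What about the sulfur contact? The same saddle point shows S8-C7 measuring 2.74 Å at the transition state. The forecast of 2.35 Å for S8-C7 is 0.39 Å shorter than the calculated value. In the product you find S8-C7 measuring 1.85 Å at the product end of the path.

Next, a definition: by bond order is meant the Wiberg bond order in the IAO basis, by charge the IAO charge, at B3LYP-D3(BJ)/def2-SVP. What do the bonds look like at the saddle point in those terms? The two new contacts carry a C5-C6 bond order of 0.30 at the transition state and an S8-C7 bond order of 0.27. Look also at the two old multiple bonds, with a C5-N2 bond order of 2.11 and a C6-C7 bond order of 1.46. C5-C6 has made 32% of its change in bond order, and S8-C7 has made 28% of its change in bond order. On average the two forming bonds stand at 30% of their change in bond order. The calculation assigns a synchronicity of 0.94 at the transition state. The blind forecast that the transition state would be early holds: the saddle point is early.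

Which orbital pair lies closer? The gap from the HOMO of partner B to the LUMO of partner A at B3LYP-D3(BJ)/def2-SVP, 3.3 eV, is smaller than the gap from the HOMO of partner A to the LUMO of partner B at B3LYP-D3(BJ)/def2-SVP, 7.6 eV. And the charge between the partners? Partner B has given up 0.09 e of charge at the transition state, and partner A has taken up 0.09 e of charge at the transition state.

Now the energy. Energies are given in electronic energy at ωB97M-V/def2-TZVP//B3LYP-D3(BJ)/def2-SVP in the gas phase, unless something else is named, and a barrier is counted from the separated molecules. What does it cost to bend the partners into shape? The electronic distortion energy of partner B at B3LYP-D3(BJ)/def2-SVP in the gas phase, 9.4 kcal/mol, is smaller than that of partner A, 21.2 kcal/mol. Against that stands an electronic interaction energy of -25.4 kcal/mol between the two distorted partners at the transition state at B3LYP-D3(BJ)/def2-SVP in the gas phase. The 21.2 kcal/mol of electronic energy to distort partner A, the 9.4 kcal/mol of electronic energy to distort partner B and the electronic interaction energy of -25.4 kcal/mol between them add up to the barrier of 5.2 kcal/mol in electronic energy above the separated molecules at B3LYP-D3(BJ)/def2-SVP in the gas phase.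

How does the whole step come out? The calculation puts it at a reaction energy in electronic energy between the separate, relaxed molecules of the two sides at ωB97M-V/def2-TZVP//B3LYP-D3(BJ)/def2-SVP in the gas phase that comes to -55.1 kcal/mol. And how high is the climb? Your last number is a 10.7 kcal/mol barrier in electronic energy above the separated molecules at ωB97M-V/def2-TZVP//B3LYP-D3(BJ)/def2-SVP in the gas phase. The blind forecast of 12.0 kcal/mol for the barrier in electronic energy above the separated molecules at ωB97M-V/def2-TZVP//B3LYP-D3(BJ)/def2-SVP in the gas phase lies 1.3 kcal/mol over the calculated value and counts as a hit.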